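`O=[CH:4][O:2][CH2:1][OH:6]`

Four atoms make the ring where everything happens: C4, O2, C1 and O6. I read them off the reactant, `O=[CH:4][O:2][CH2:1][OH:6]`. C4 is the formyl carbon. O2 links it to the methylene carbon C1. C1 carries the hydroxyl oxygen O6. In the drawn molecule that is an open chain. At the saddle point the reacting atoms form a ring of four atoms.

Now the bonds, one at a time. C4-O6 forms. C4-O2 breaks. C1-O6 breaks. C1-O2 rises to a double bond. I check that against the products. C1 keeps O2 and leaves as `C=O`. C4 takes the hydroxyl oxygen and leaves as `O=CO`. The hydroxyl group has changed carbons, hydrogen and all. The whole step is `O=[CH:4][O:2][CH2:1][OH:6]>>[O:2]=[CH2:1].O=[CH:4][OH:6]`. Good, the bookkeeping closes.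

The saddle point and the minima on both sides were optimised at B3LYP-D3(BJ)/def2-SVP. Every other level is a single point on those structures. What do I want to know? How high is the barrier? How far does that number differ when the level is changed? What does the dispersion term do to it? I leave these open and fix the convention before any energy: energies are given in electronic energy at B3LYP-D3(BJ)/def2-SVP in the gas phase, unless something else is named, and a barrier is counted from the minimum at the reactant end of the path.

Shifts come before the barriers. I start with the dispersion term, the one item that separates the geometry's own level from its plain counterpart. In the calculation, at B3LYP-D3(BJ)/def2-SVP, in electronic energy, the D3(BJ) dispersion term moves the barrier, counted from the minimum at the reactant end of the path, by 0.5 kcal/mol, which counts as about the same.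

Next I change to the level with the other basis set. Set against B3LYP-D3(BJ)/def2-SVP, M06-2X/def2-TZVP//B3LYP-D3(BJ)/def2-SVP raises the barrier, counted from the minimum at the reactant end of the path, by 3.3 kcal/mol, both in electronic energy in the gas phase.

One level is left, in that same basis set. Set against B3LYP-D3(BJ)/def2-SVP, ωB97M-V/def2-TZVP//B3LYP-D3(BJ)/def2-SVP moves the barrier, counted from the minimum at the reactant end of the path, by 0.2 kcal/mol, which counts as about the same, both in electronic energy in the gas phase.

Now the barriers themselves, in that order. The starting figure is a 53.7 kcal/mol barrier in electronic energy above the minimum at the reactant end of the path at B3LYP-D3(BJ)/def2-SVP in the gas phase. For the four-atom ring, with the saddle point and the minima on both sides kept as optimised at B3LYP-D3(BJ)/def2-SVP, the barrier in electronic energy above the minimum at the reactant end of the path in the gas phase comes to 53.7 kcal/mol at B3LYP-D3(BJ)/def2-SVP, 54.3 kcal/mol at B3LYP/def2-SVP, 57.1 kcal/mol at M06-2X/def2-TZVP and 54.0 kcal/mol at ωB97M-V/def2-TZVP.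

The reaction energies get their own pass, from the reactant minimum to the minimum that holds the two products. At the geometry's own level I find a reaction energy in electronic energy between the minima at the two ends of the path at B3LYP-D3(BJ)/def2-SVP in the gas phase that comes to 7.3 kcal/mol. With the dispersion term left out there is a reaction energy in electronic energy between the minima at the two ends of the path at B3LYP/def2-SVP//B3LYP-D3(BJ)/def2-SVP in the gas phase that comes to 6.6 kcal/mol. The next single point yields a reaction energy in electronic energy between the minima at the two ends of the path at M06-2X/def2-TZVP//B3LYP-D3(BJ)/def2-SVP in the gas phase that comes to 11.1 kcal/mol. The last one comes with a reaction energy in electronic energy between the minima at the two ends of the path at ωB97M-V/def2-TZVP//B3LYP-D3(BJ)/def2-SVP in the gas phase that comes to 8.9 kcal/mol.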